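What happens to the ring in this molecule when it comes apart, and what margin do I keep on the barrier of a further step like it?

Start from what the drawing shows at the reacting atoms: `C[N:6]1[CH2:2][C@:7](C)(c2cccc(C#N)c2)[C:9]1=O>>C[N:6]=[C:9]=O.C[C:7](c1cccc(C#N)c1)=[CH2:2]`. On the left, N6 bears a methyl group, C2 is a methylene carbon, C7 bears a methyl group and a phenyl ring with a cyano group in the meta position, and C9 is a carbonyl carbon with its oxygen outside the ring.

As drawn, from left to right, this step is a [2+2] cycloreversion of a beta-lactam to an alkene and an isocyanate.

The reactant is one molecule, and N6, C2, C7 and C9 make up its ring of four atoms: N6 is bonded to C2, C2 to C7, C7 to C9, and C9 back to N6. C7 carries no hydrogen, and its four neighbours are all different, so it is a stereocentre as drawn. C2 carries two hydrogens.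

Two ring bonds break, and they share no atom: C7-C9 breaks and C2-N6 breaks. Each of the other two ring bonds changes as well: C7-C2 rises to a double bond, and N6-C9 rises to a double bond.

The right side holds two molecules in place of the one. In the alkene, C7 bears its methyl group, its aryl ring and the new double bond to the methylene end C2, and the stereocentre is gone. In the isocyanate, N6 bears its methyl group and the new double bond to C9, and C9 has double bonds to N6 and to oxygen.

Harmonic frequencies, geometries and energies all come from B3LYP-D3(BJ)/def2-SVP; an ideal gas, 1 atm, 298.15 K; both barriers are heights above the reactant at its lowest located minimum; throughout this class one molecule passes through the saddle point. Three terms lead from the electronic barrier to the free energy of activation: zero-point energy, thermal enthalpy, and minus the temperature times the entropy, each as a change. This step shows 57.1 kcal/mol as electronic barrier and 53.4 kcal/mol in free energy, hence a correction of -3.7 kcal/mol. A lone molecule gives up neither its translation nor much of its rotation on the way up, so the entropy term stays small: -1.1 kcal/mol. Four in five of 46 counted steps of the class show a correction from -4.8 kcal/mol to -2.3 kcal/mol, median -3.9 kcal/mol; this step's correction lies inside that range. A margin of 1.6 kcal/mol around the electronic barrier less 3.9 kcal/mol took in at least four in five of these steps: keep it for a further step. What the median correction gives here, 53.2 kcal/mol, misses the computed 53.4 kcal/mol by 0.2 kcal/mol: inside the margin.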